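The trifluoroacetyl member: `C[C:3]1(C)[O:7][CH:8]=[C:1]1C(=O)C(F)(F)F>>C[C:3](C)=[C:1](C(=O)C(F)(F)F)[CH:8]=[O:7]`. The fluoro member: `C[C:3]1(C)[O:7][CH:8]=[C:1]1F>>C[C:3](C)=[C:1](F)[CH:8]=[O:7]`.

The two reactions shown share their class: either one, taken from left to right as drawn, is a four-electron ring opening of a 2H-oxete.

Both reactions start from a small ring of four members, three carbons and one oxygen, with two methyl groups on one of the carbons. Reading round the ring on the left-hand side, C3 carries those methyl groups and is joined to O7, O7 is joined to C8, C8 carries a hydrogen and has a double bond to C1, and C1 is joined to C3. The right-hand side of each reaction has no ring: it is an open chain, an aldehyde with a carbon-carbon double bond running out to the carbon that bears the methyl groups. The bond changes as drawn are the same for the trifluoroacetyl member and the fluoro member. O7-C3 is lost. O7-C8 rises to a double bond. C1-C3 rises to a double bond. C8-C1 drops to a single bond. The one group that is changed stands on C1: the trifluoroacetyl member has a trifluoroacetyl group there, bound through its carbonyl carbon, and the fluoro member has a fluorine atom. On each side of each reaction that group sits directly on C1, an atom whose bonds change.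

The four reaction energies are computed at B3LYP-D3(BJ)/def2-SVP for the gas phase; both reaction energies are defined alike: the difference between the reactant and the product, each at its lowest located minimum, with the left-hand side subtracted; the same structures, optimised at B3LYP-D3(BJ)/def2-SVP, are used for both kinds of energy, and the harmonic frequencies come from that level; lower means further towards the negative; at 1.0 kcal/mol or less apart, two reaction energies are too close to call; each free energy is that of ideal gases at 1 atm and 298.15 K.

For the reaction energy in electronic energy the calculation returns -13.3 kcal/mol for the trifluoroacetyl member and -32.5 kcal/mol for the fluoro member; the difference comes to 19.2 kcal/mol, and the lower value belongs to the fluoro member.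

In free energy the reaction energy of the trifluoroacetyl member is -14.7 kcal/mol and that of the fluoro member -34.3 kcal/mol: the fluoro member is lower in reaction energy by 19.6 kcal/mol.

Run the fluoro member's reaction forwards and the trifluoroacetyl member's backwards, on paper: the energy of that exchange is the fluoro member's reaction energy less the trifluoroacetyl member's.

The trifluoroacetyl member's reaction energy shifts by -1.4 kcal/mol between electronic energy and free energy; the fluoro member's shifts by -1.8 kcal/mol; the difference between the two changes by 0.4 kcal/mol, from -19.2 kcal/mol to -19.6 kcal/mol.

The count for this class covers 368 pairs built from 264 reactions: a pair's difference changes by a median of 0.4 kcal/mol, against 1.4 kcal/mol for a reaction energy alone, both as sizes; in eight pairs out of ten the change is 0.7 kcal/mol or less; for the 303 pairs that can be ranked in electronic energy, the ranking in free energy is the same in 290, reversed in none and too close to call in 13; that count includes this pair.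

If the pair is a new one of this class, take the difference in free energy to be its value in electronic energy: within 0.7 kcal/mol of that value eight times out of ten; the ranking is kept in 290 of 303 ranked pairs; single reaction energies are shifted at least twice as much, 1.4 kcal/mol against 0.4 kcal/mol in the median; agreement between the two settings is counted; the accuracy of the harmonic treatment is a separate matter.

The rule, applied to this pair, misses by 0.4 kcal/mol, within the 0.7 kcal/mol allowed; the ranking is the same both times: the fluoro member lies lower in electronic energy and in free energy.

How often such an estimate holds was counted on some computed cases of the class; for further cases it may hold less often.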